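Groups at the reacting atoms, straight off the drawing: `C[N-:5][N+:7]#[C:6]C(F)(F)F.C[C:9]#[C:8]c1ccoc1>>C[n:5]1[n:7][c:6](C(F)(F)F)[c:9](C)[c:8]1-c1ccoc1`. As drawn, from left to right, this step is a 1,3-dipolar cycloaddition of a nitrile imine to an alkyne. Left side, the nitrile imine is `C[N-:5][N+:7]#[C:6]C(F)(F)F`: a methyl group on N5, which carries the formal minus charge; N7 next to it, with the formal plus charge and no substituent of its own; a trifluoromethyl group on C6, the other end of the triple bond from N7. Its partner is the alkyne `C[C:9]#[C:8]c1ccoc1`, with a triple bond between two substituted carbons: a methyl group on C9, and on C8 a furan ring, attached through a ring carbon that has one further carbon between it and the ring oxygen. Right side, one neutral molecule, `C[n:5]1[n:7][c:6](C(F)(F)F)[c:9](C)[c:8]1-c1ccoc1`, a pyrazole. Its ring has five atoms, two of them adjacent nitrogens. New on the product side: C6-C9 forms, linking the carbon with the trifluoromethyl group to the carbon with the methyl group; N5-C8 forms, linking the nitrogen with the methyl group to the carbon with the furan ring. Gone from the left side are the two triple bonds, C6-N7 and C9-C8; each atom pair stays bonded, now as a bond of the ring. The formal charges on N5 and N7 are absent on the product side. One set of geometries, optimised at B3LYP-D3(BJ)/def2-SVP, serves both levels; electronic energies in the gas phase are used throughout; by reaction energy is meant the difference between the separate, relaxed molecules of the two sides. At B3LYP/def2-SVP this step's reaction energy is -103.9 kcal/mol; at B3LYP-D3(BJ)/def2-SVP it is -113.3 kcal/mol, a shift of -9.4 kcal/mol. Among the 384 steps counted for this class, the shift has its median at -7.7 kcal/mol; -9.7 kcal/mol to -5.3 kcal/mol holds eight of ten; this step is among those counted and lies inside that span. As to a further step of the class, take 7.7 kcal/mol off its reaction energy at B3LYP/def2-SVP to estimate the one at B3LYP-D3(BJ)/def2-SVP; 2.4 kcal/mol is the margin, as far as that span reaches from the median; what the margin covers is the shift's spread among the counted steps, not the error of either level. This step by the rule: -103.9 kcal/mol less 7.7 kcal/mol comes to -111.6 kcal/mol; the value computed at B3LYP-D3(BJ)/def2-SVP is -113.3 kcal/mol; the two values lie 1.7 kcal/mol apart, inside the margin.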